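The question is how the step `C[n:8]1[n:5][n:6][c:1](-c2c(F)c(F)c(F)c(F)c2F)[n:2]1>>C[N-:8][N+:2]#[C:1]c1c(F)c(F)c(F)c(F)c1F.[N:5]#[N:6]` runs from its reactant end to its product end, and how high its barrier is.

The reactant is a five-membered ring of four nitrogen atoms and one carbon atom. N8 bears the methyl group and C1 bears the pentafluorophenyl group. N2 lies between these two atoms and is bonded to both, while N5 and N6 complete the ring, with N5 joined to N8 and N6 joined to C1. Two bonds break, C1-N6 and N8-N5. N5 and N6 leave as dinitrogen, drawn with a triple bond. C1, N2 and N8 remain as a chain, each keeping its group where it has one: C1-N2 is drawn as a triple bond, N2 bears a positive formal charge and N8 bears a negative one.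

As drawn, from left to right, this step is a loss of dinitrogen from a 2,5-disubstituted tetrazole to a nitrile imine.

The forecaster reasoned that disrupting the ring would cost a good deal before the dinitrogen triple bond could pay back. The forecaster thought that the pentafluorophenyl group on C1 would trim the barrier somewhat. The forecaster expected N8-N5 to lengthen first and C1-N6 to follow, since it judged N8-N5 a weak single bond between two nitrogen atoms. It reasoned that one transition state would carry the whole step, since no stable intermediate would be plausible once one bond had largely broken. The forecaster expected a central transition state because much of the ring's stabilisation would have to be given up before dinitrogen could compensate.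

Now the energies along the path. Unless something else is named, an energy here is an electronic energy at B3LYP-D3(BJ)/def2-SVP in the gas phase, and a barrier is counted from the minimum at the reactant end of the path. The bond orders are of Wiberg's kind, in the IAO basis.

Look now at C1-N6 and N8-N5. At 49% of the stretch of the path in which the bonds change the electronic energy at B3LYP-D3(BJ)/def2-SVP in the gas phase is 40.9 kcal/mol above the minimum at the reactant end of the path, with C1-N6 at 1.67 Å (bond order 0.72), N8-N5 at 2.09 Å (0.42).

Where does the transition state lie? The transition state comes at 57% of the stretch of the path in which the bonds change. The blind forecast that the transition state would be central does not hold: the two breaking bonds have made 68% of their change in bond order at the transition state, on average: by that measure (under 40% early, over 60% late) it is late; where it lies on the way, in per cent of the stretch, is another measure.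

Next comes the cost of reaching that point. The step has a barrier in electronic energy above the minimum at the reactant end of the path at ωB97M-V/def2-TZVP//B3LYP-D3(BJ)/def2-SVP in the gas phase that comes to 50.5 kcal/mol. The path itself has a barrier in electronic energy above the minimum at the reactant end of the path at B3LYP-D3(BJ)/def2-SVP in the gas phase that comes to 42.2 kcal/mol. The blind forecast of 38.0 kcal/mol for the barrier in electronic energy above the minimum at the reactant end of the path at B3LYP-D3(BJ)/def2-SVP in the gas phase came out 4.2 kcal/mol too low.

Now the shape of the path. The blind forecast that the path would run in one stage holds: the path runs in one stage.

Do the two breaking bonds change together or one after the other? The forecast that N8-N5 would change before C1-N6 along the path has the numbers leaning in its favour: they put N8-N5 ahead, though not by enough on every measure for a firm call.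

Then C1-N6 and N8-N5 once more. At 75% of the stretch of the path in which the bonds change the electronic energy at B3LYP-D3(BJ)/def2-SVP in the gas phase is 37.5 kcal/mol above the minimum at the reactant end of the path, with C1-N6 at 2.10 Å (bond order 0.22), N8-N5 at 2.30 Å (0.17). At 75% of that stretch the path is not yet at its end: the energy there lies 16.4 kcal/mol above the minimum at the product end of the path. The step as a whole carries a 21.1 kcal/mol reaction energy in electronic energy between the minima at the two ends of the path at B3LYP-D3(BJ)/def2-SVP in the gas phase.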